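The forecaster thought first of what must join to what across the arrow. The step as drawn is `C[C:3](C)=[C:2]=O.Cl[C:6]#[CH:7]>>C[C:3]1(C)[C:2](=O)[CH:7]=[C:6]1Cl`. As drawn, from left to right, this step is a [2+2] cycloaddition of a ketene with an alkyne to a cyclobutenone. Partner A is `C[C:3](C)=[C:2]=O`, which bears C2 and C3, and partner B is `[CH:7]#[C:6]Cl`, which bears C6 and C7.

In partner A, the central carbon C2 carries the oxygen, and C3 carries the two methyl groups. In partner B, C6 carries the chlorine and C7 carries the hydrogen. Two bonds form, C3-C6 and C2-C7. C3-C2 drops to a single bond, and C7-C6 drops to a double bond. The product is a four-membered ring. The oxygen stays on C2 and both methyl groups stay on C3.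

The forecaster reasoned that C2 should be the electrophilic site and should offer a low-lying empty orbital. C7 was thought to be the more nucleophilic end of partner B and should attack C2. The forecaster expected C2-C7 to be fairly developed at the transition state, though still short of a full bond. The forecaster thought the two methyl groups would push electron density into the cumulene and make C3 a poor partner for early bonding. It also reasoned that C3 must rehybridize to tetrahedral. The forecaster thought the chlorine on C6 would give the second bond only mild help. It therefore expected C3-C6 to stay long and essentially unformed. The forecaster thought an alkyne less reactive than an alkene because its pi system would be stiffer. It concluded that the climb should be higher than for a comparable alkene. The forecaster reasoned that a strongly exothermic step should have no late transition state. With one bond developed and the other scarcely begun, it judged the overall position to be central.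

Take the bond at the carbonyl carbon. The calculation has C2-C7 measuring 1.49 Å at the product end of the path, and the saddle point shows C2-C7 measuring 1.73 Å at the transition state. The forecast of 1.92 Å for C2-C7 is 0.19 Å longer than the calculated value.

The other new bond, at the carbon with the two methyl groups, comes out with C3-C6 measuring 1.53 Å at the product end of the path, and the optimised saddle point has C3-C6 measuring 2.97 Å at the transition state. The forecast of 2.75 Å for C3-C6 is 0.22 Å shorter than the calculated value.

Now the energy of the step. The level is B3LYP-D3(BJ)/def2-TZVP//B3LYP-D3(BJ)/def2-SVP in the gas phase and the energies are given in enthalpy, unless something else is named; a barrier is counted from the separated molecules. Across the whole step, the calculation gives a -45.8 kcal/mol reaction energy in enthalpy between the separate, relaxed molecules of the two sides at B3LYP-D3(BJ)/def2-TZVP//B3LYP-D3(BJ)/def2-SVP in the gas phase.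

How high is the climb on the way there? Bringing the two molecules into their transition-state shapes costs energy, and the electronic distortion energy of partner A at B3LYP-D3(BJ)/def2-SVP in the gas phase, 26.6 kcal/mol, is larger than that of partner B, 8.0 kcal/mol. The 26.6 kcal/mol of electronic energy to distort partner A, the 8.0 kcal/mol of electronic energy to distort partner B and the electronic interaction energy of -13.6 kcal/mol between them add up to the barrier of 21.0 kcal/mol in electronic energy above the separated molecules at B3LYP-D3(BJ)/def2-SVP in the gas phase. With the enthalpy counted, the climb comes out as a 22.5 kcal/mol barrier in enthalpy above the separated molecules at B3LYP-D3(BJ)/def2-TZVP//B3LYP-D3(BJ)/def2-SVP in the gas phase. The blind forecast of 29.0 kcal/mol for the barrier in enthalpy above the separated molecules at B3LYP-D3(BJ)/def2-TZVP//B3LYP-D3(BJ)/def2-SVP in the gas phase lies 6.5 kcal/mol over the calculated value.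

The frontier orbitals are the next thing a chemist would ask about. For the two possible pairings, the gap from the HOMO of partner A to the LUMO of partner B at B3LYP-D3(BJ)/def2-SVP, 6.9 eV, and the gap from the HOMO of partner B to the LUMO of partner A at B3LYP-D3(BJ)/def2-SVP, 6.7 eV, are about the same.

What remains is the look of the transition state itself, and for that the bonds and the charge have to be read. By bond order is meant the Wiberg bond order in the IAO basis, by charge the IAO charge, at B3LYP-D3(BJ)/def2-SVP. Charge moves from one molecule to the other on the way up: partner B has given up 0.18 e of charge at the transition state, and partner A has taken up 0.18 e of charge at the transition state. Between the new bonds, the bond order of C2-C7 at the transition state, 0.58, is larger than that of C3-C6, 0.15. The two old bonds on the way down stand at a bond order of 1.48 for C3-C2 at the transition state and a bond order of 2.24 for C7-C6. The motion across the saddle point has a single imaginary frequency of 303i cm-1. Within that motion, C2-C7 makes up 96% of the stretching of the two forming bonds in the imaginary mode, and C3-C6 makes up 4% of the stretching of the two forming bonds in the imaginary mode.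

How far have the new bonds come? C2-C7 stands at 56% of its change in bond order at the transition state, and C3-C6 stands at 15% of its change in bond order. The two forming bonds have made 36% of their change in bond order on average. The blind forecast that the transition state would be central does not hold: this is an early transition state.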